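`C=C([N:7]=C)[C:6](CO)=[CH2:9]`

The bonds at stake are C9-N7 and C6-C9, in this reaction: `C=C([N:7]=C)[C:6](CO)=[CH2:9]>>C=C1[N+:7](=C)[CH2:9][C-:6]1CO`. The class of this step gathers steps that start from one molecule, drawn from a public data set and recomputed at one level, in each of which, as here, a carbon-nitrogen bond forms and a carbon-carbon double bond becomes a single bond. In the steps of one class the same bonds change and the same ones share an atom; the members have at most 10 non-hydrogen atoms. The starting material is a single neutral open-chain molecule, with no ring and no formal charge. At its centre stands an unlabelled carbon that carries three things: a methylene group on a double bond, the nitrogen N7 and the carbon C6. N7 is an imine nitrogen: it has a single bond to that central carbon and a double bond to a terminal methylene carbon. C6 has a single bond to the central carbon, carries a hydroxymethyl group, and has a double bond to C9. C9 is a terminal methylene carbon with two hydrogens. Along the chain, N7 and C9 are separated by the central carbon and C6. C9-N7 forms, joining the nitrogen to the methylene end of that carbon-carbon double bond. C6-C9 drops to a single bond. The product has a four-membered ring made of N7, C9, C6 and the central carbon. N7 now bears a formal positive charge and C6 a formal negative charge, and these two atoms have no bond between them. C9 is now a ring methylene between them. The two barriers told here count from the minimum at the reactant end of the path; in this class one molecule passes through the saddle point; all at B3LYP-D3(BJ)/def2-SVP, geometries and harmonic frequencies too, as an ideal gas at 298.15 K and 1 atm. A free energy of activation holds more than the electronic barrier: the changes in zero-point energy and thermal enthalpy, and the entropy change times minus the temperature. This step's barrier is 59.9 kcal/mol in electronic energy and 58.5 kcal/mol in free energy: a correction of -1.4 kcal/mol. The class is counted over 77 steps: their median correction is -1.3 kcal/mol, and four in five of them fall between -2.6 kcal/mol and 0.0 kcal/mol; the step told here lies inside that range. With only the electronic barrier of a further step in hand: take off 1.3 kcal/mol, keep 1.3 kcal/mol as margin; at least four of five counted steps lay inside. 59.9 kcal/mol less 1.3 kcal/mol leaves 58.6 kcal/mol; computed: 58.5 kcal/mol; the gap, 0.1 kcal/mol, lies inside the margin.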